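Which bonds are made and which are lost in the step `C[C:8](C)=[O+:9][O-:4].CC(=O)CC[SH:7]>>CC(=O)CC[S:7][C:8](C)(C)[O:9][OH:4]`, and what stands on each side of it?

Two methyl groups sit on C8, and C8 is drawn with a double bond to O9. O9 bears a formal positive charge and carries O4, a terminal oxygen with a formal negative charge. S7 in the partner molecule carries H7 and a chain of two methylene groups. That chain ends at a ketone carbonyl carbon, which bears a methyl group. The step drawn here, read from left to right, is an addition of the S-H bond of a single thiol molecule across a carbonyl oxide, computed in the gas phase.

The left side holds two separate molecules, the carbonyl oxide `C[C:8](C)=[O+:9][O-:4]` and the thiol `CC(=O)CC[SH:7]`. The right side holds one molecule, `CC(=O)CC[S:7][C:8](C)(C)[O:9][OH:4]`. Two bonds are new on the product side, C8-S7 and O4-H7, and the one bond that is gone is S7-H7. H7 passes from S7 to O4, which gives a hydroperoxide group with O9 as its inner oxygen. S7 is a sulfide sulfur in the product, bonded to C8 and to the methylene carbon of the chain. C8-O9 drops to a single bond, and C8 carries four single bonds: to its two methyl groups, to O9 and to S7. The product side shows no formal charge on O9 or O4.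

A reaction energy is the difference between the separate, relaxed molecules of the two sides; all energies are electronic energies in the gas phase; both levels are run on one set of geometries, from B3LYP-D3(BJ)/def2-SVP. From M06-2X/def2-TZVP to ωB97M-V/def2-TZVP this step's reaction energy goes from -46.3 kcal/mol to -45.2 kcal/mol: the reaction energy shifts by +1.1 kcal/mol. In this class, with 92 steps counted, the median shift is +0.9 kcal/mol, with eight of ten between +0.7 kcal/mol and +1.2 kcal/mol; this step, one of those counted, lies inside that span. Given a further step of the class, add 0.9 kcal/mol to its reaction energy at M06-2X/def2-TZVP to estimate the one at ωB97M-V/def2-TZVP, allowing 0.3 kcal/mol (how far that span reaches from its median); the margin tells how well the one level can stand in for the other in this class, not how accurate either is. For this step the rule yields -46.3 kcal/mol plus 0.9 kcal/mol, that is -45.4 kcal/mol; the calculation at ωB97M-V/def2-TZVP has -45.2 kcal/mol; the difference, 0.2 kcal/mol, is inside the margin; the rule aside, 1.1 kcal/mol separates the value at M06-2X/def2-TZVP from the value at ωB97M-V/def2-TZVP.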